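Let us begin with what the forecaster could see, and what not. It had the structures, the bonds that change, the level, the medium and the question, and it had no number from any calculation. You look at the same drawing: `[CH2:1]=[NH+:9][CH2-:2].C[C:4]#[C:7]c1ncco1>>C[C:4]1=[C:7](c2ncco2)[CH2:2][NH:9][CH2:1]1`. As drawn, from left to right, this step is a 1,3-dipolar cycloaddition of an azomethine ylide to an alkyne. Partner A is `[CH2:1]=[NH+:9][CH2-:2]`, which bears C1, C2 and N9, and partner B is `C[C:4]#[C:7]c1ncco1`, which bears C4 and C7.

Read the drawing with me. In partner A, N9 carries a positive formal charge and stands between C1 and C2, and C2 carries a negative formal charge. In partner B, C4 and C7 share a triple bond; C4 bears a methyl group and C7 bears an oxazolyl ring. C1-C4 and C2-C7 form, and a ring of five atoms closes through C1, N9, C2, C7 and C4.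

What would you say from this alone? The forecaster reasoned that partner A was a dipole of the most reactive kind. It reasoned that nothing on partner A would stabilise the charge separation. On partner B the forecaster thought that the oxazolyl ring could accept charge and that the methyl group would donate a little. The forecaster concluded that C4 would be the more electrophilic carbon. C1-C4 should therefore be the shorter of the two forming bonds at the transition state and C2-C7 should be the longer. And the position of the transition state? The forecaster argued that a reactive dipole and a strongly exothermic ring closure would place it early, with long forming bonds. The same two features should keep the barrier above the complex of the two partners down. With that the forecaster inferred one value for the barrier and one distance for each forming bond.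

Now open the calculation. What lies between the two ends of the path? The path has a single stage. How long are the forming bonds at the saddle point? The optimised structure has C1-C4 at 2.41 Å at the transition state. The forecast of 2.20 Å for C1-C4 turned out 0.21 Å too short. On the other side of the new ring the same structure has C2-C7 at 2.62 Å. The forecast of 2.38 Å for C2-C7 turned out 0.24 Å too short. The finished ring has C1-C4 at 1.52 Å at the product end of the path and C2-C7 at 1.52 Å.

How far has the bonding come at the saddle point? By bond order is meant the Wiberg bond order in the IAO basis, by charge the IAO charge, at B3LYP-D3(BJ)/def2-SVP. The structure carries a C1-C4 bond order of 0.23 at the transition state and a C2-C7 bond order of 0.15. The bonds already present carry a C1-N9 bond order of 1.33, a C4-C7 bond order of 2.50 and an N9-C2 bond order of 1.40. The two forming bonds have made 19% of their change in bond order on average. The blind forecast that the transition state would be early holds: the transition state is early.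

Where do the frontier orbitals stand? The gap from the HOMO of partner B to the LUMO of partner A at B3LYP-D3(BJ)/def2-SVP, 6.5 eV, is larger than the gap from the HOMO of partner A to the LUMO of partner B at B3LYP-D3(BJ)/def2-SVP, 3.3 eV. At the saddle point, partner A has given up 0.19 e of charge at the transition state.

Energies remain. What follows is electronic energy with zero-point energy at ωB97M-V/def2-TZVP on geometries from B3LYP-D3(BJ)/def2-SVP in the gas phase, with each barrier counted from the complex of the two partners, wherever nothing else is named. The ring closure comes with a reaction energy that comes to -77.2 kcal/mol in electronic energy with zero-point energy between the minima at the two ends of the path at ωB97M-V/def2-TZVP//B3LYP-D3(BJ)/def2-SVP in the gas phase. How high is the climb to the saddle point? The barrier in electronic energy with zero-point energy above the complex of the two partners in the gas phase, always with the saddle point and the minima on both sides as optimised at B3LYP-D3(BJ)/def2-SVP, comes to 10.6 kcal/mol at B3LYP-D3(BJ)/def2-SVP, 11.5 kcal/mol at B3LYP/6-31G(d), 7.9 kcal/mol at M06-2X/6-31G(d), 11.6 kcal/mol at ωB97X-D/def2-SVP and 9.7 kcal/mol at ωB97M-V/def2-TZVP. The blind forecast of 7.0 kcal/mol for the barrier in electronic energy with zero-point energy above the complex of the two partners at ωB97M-V/def2-TZVP//B3LYP-D3(BJ)/def2-SVP in the gas phase turned out 2.7 kcal/mol too low.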